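The pyrrole ring, the six-membered ring fused to it with its two methyl groups, and the benzamide on the ring nitrogen are, except at the ketone carbon, the same on both sides of this step, which runs as follows: `Cc1cn(-c2ccc(C(N)=O)cc2)c2c1[C:1](=[O:8])CC(C)(C)C2.[MnH:3]<-1<-2(<-[C-]#[O+])(<-[NH:5](CC[P:6]1(C(C)C)C(C)C)CC[P:7]2(C(C)C)C(C)C)<-[C-]#[O+]>>Cc1cn(-c2ccc(C(N)=O)cc2)c2c1[C@H:1]([O-:8])CC(C)(C)C2.[Mn+:3]<-1<-2(<-[P:6](CC[NH:5]2CC[P:7]1(C(C)C)C(C)C)(C(C)C)C(C)C)(<-[C-]#[O+])<-[C-]#[O+]`. The amide group at the far end of that benzene ring stays a spectator throughout the drawing. A neural network potential named OrbMol v2 produced the structures and energies. Start with the metal: the ligands on Mn3 at the start include two carbon monoxide ligands and an amine pincer with two diisopropylphosphino arms. Mn3 also carries H3, and N5 carries H5. On the organic partner, C1 is the ketone carbon, double-bonded to O8 and attached to the pyrrole ring. As drawn, the step is a hydride transfer from manganese to a carbonyl carbon, which gives an ion pair. As drawn, C1-H3 forms while Mn3-H3 breaks. In the final drawing C1 has a single bond to O8, which bears a negative charge, and Mn3 bears a positive charge.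

The drawing leaves some questions open. Do the two partners begin apart? What spin does the metal complex take? Does H5 on N5 play a part? Does H3 leave the metal entirely?

At the start the two drawn molecules form a single complex. All three points were treated as singlets. Now follow H3 along its path. C1-H3 measures 1.53 Å at the top of the barrier, and at the top of the barrier Mn3-H3 is 1.73 Å. At the top of the barrier the angle Mn3-H3-C1 comes to 147°. O8-C1 stands at 1.27 Å at the top of the barrier. Turn next to the amine of the pincer. N5-H5 is 1.04 Å at the top of the barrier, and O8···H5 comes to 1.75 Å at the top of the barrier. The atoms that anchor the pincer read as follows. At the top of the barrier Mn3-N5 stands at 2.15 Å. Mn3-P6 stands at 2.33 Å at the top of the barrier, and Mn3-P7 reads 2.30 Å at the top of the barrier. Now go on to the last drawing. The step ends at an ion pair, in which O8 is held by H5 on N5. It is not drawn, but at the end H3 is still held by Mn3 as well. No bond lengths are given for the start and the end, as too few were checked.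

That leaves the energies to read. OrbMol v2 imitates ωB97M-V/def2-TZVPD; a small network trained at this level on like steps corrected the electronic energies. The electronic energies contain no zero-point energy, and a hydrogen moves in this step. Barriers are counted from the starting form, as gas-phase electronic energy. The step takes a climb of 20.5 kcal/mol to the saddle point. The start is one located arrangement of the partners, in one conformer, which need not be the lowest. The second minimum sits 18.3 kcal/mol above the first. In one direction, forward or back, the barrier is near the method's error. Keep that in mind when you read the two figures together. Just this step of the cycle was calculated.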